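Which groups sit on or next to the reacting atoms? The step as drawn is `O=[C:6]([CH:1]=[N+:3]=[N-:7])[CH2:2]Cc1ccncc1>>[N:7]#[N:3].O=[C:6]=[CH:1][CH2:2]Cc1ccncc1`. As drawn, from left to right, this step is a Wolff rearrangement.

C1 carries one hydrogen, is bonded to the carbonyl carbon C6 and is the carbon end of a diazo group, in which N3 bears the formal positive charge and N7 the formal negative one. C6 bears the carbonyl oxygen and is bonded to C1 and C2. C2 is a methylene carbon joined to a second methylene group. That group is attached to a six-membered pyridine ring, at the ring carbon opposite the ring nitrogen.

What stands on the product side? There are two neutral molecules: dinitrogen, made of N3 and N7, and a ketene, in which C6 is doubly bonded to the oxygen and to C1, and C1 is bonded to its hydrogen and to C2.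

Which bonds are new, and which are gone? C1-N3 breaks. C2-C6 breaks and C2-C1 forms: C2, with its chain, passes from C6 to C1. C6-C1, drawn single in the reactant, rises to a double bond. N3-N7, drawn double in the reactant, is drawn triple in dinitrogen.

Both levels are run on one set of geometries, from B3LYP-D3(BJ)/def2-SVP; each reaction energy is taken between the separate, relaxed molecules of the two sides; the energies are electronic, in the gas phase. This step's reaction energy reads -20.6 kcal/mol at B3LYP-D3(BJ)/def2-SVP and -31.8 kcal/mol at ωB97M-V/def2-TZVP: a shift of -11.2 kcal/mol. Over 110 counted steps of this class, the median shift is -11.2 kcal/mol and eight of ten fall between -12.1 kcal/mol and -10.9 kcal/mol; among those counted, this step lies inside that span. As to a further step of the class, the reaction energy at ωB97M-V/def2-TZVP is estimated as the one at B3LYP-D3(BJ)/def2-SVP less 11.2 kcal/mol; 0.9 kcal/mol is the margin (how far that span reaches from its median); such a margin covers the move from one level to the other and says nothing of the error left at the second. On this step -20.6 kcal/mol less 11.2 kcal/mol gives -31.8 kcal/mol, which is the value computed at ωB97M-V/def2-TZVP to the tenth.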